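Bonds to make, and double bonds to give up, read from `C=[C:6]=[O:8].O=[C:4]=[CH:1]C(F)(F)F>>C=[C:6]1[O:8][C:4](=O)[C@@H:1]1C(F)(F)F`: C1-C6 forms, C4-O8 forms, C1-C4 drops to a single bond, C6-O8 drops to a single bond. As drawn, from left to right, this step is a [2+2] cycloaddition of two ketenes to a 4-alkylidene beta-lactone (the diketene type).

One molecule, `C=[C:6]=[O:8]`, is the plain ketene. Its middle carbon is C6, with a double bond to an unlabelled methylene end on one side and a double bond to O8 on the other. C6 carries no hydrogen, and O8 is a terminal oxygen bonded to C6 alone. The other molecule, `O=[C:4]=[CH:1]C(F)(F)F`, is a ketene too. Its middle carbon is C4, with a double bond to C1 on one side and a double bond to an unlabelled oxygen on the other. C1 is the substituted end: it carries one hydrogen and the trifluoromethyl group. Neither reactant has a ring, and neither carries a formal charge.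

Each molecule offers two atoms to the change: C6 and O8 from the plain ketene, C1 and C4 from the other. The pairing is crosswise. The middle carbon of the plain ketene, C6, bonds to the substituted end, C1, and the oxygen O8 bonds to the middle carbon C4. The methylene double bond on C6 and the carbonyl double bond on C4 stand in both reactants and product.

The product, `C=[C:6]1[O:8][C:4](=O)[C@@H:1]1C(F)(F)F`, has a new four-membered ring of C1, C4, O8 and C6. In that ring C6 bears the exocyclic methylene, C4 bears the carbonyl oxygen and the ring oxygen O8, and C1 is a stereocentre, drawn with a defined configuration, bearing its hydrogen and the trifluoromethyl group.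

Barriers from the separated molecules, in electronic energy, in the gas phase, on geometries optimised at B3LYP-D3(BJ)/def2-SVP. From B3LYP-D3(BJ)/def2-SVP to B3LYP-D3(BJ)/def2-TZVP this step's barrier goes from 25.7 kcal/mol to 28.1 kcal/mol: by +2.4 kcal/mol. Its class, 266 steps computed alike, has a median of +2.5 kcal/mol for that change, with eight of ten from +1.2 kcal/mol to +3.4 kcal/mol: this step lies inside that span. A next step of this class computed alike: its barrier at B3LYP-D3(BJ)/def2-SVP plus the class's median, give or take 1.3 kcal/mol, is what to expect at B3LYP-D3(BJ)/def2-TZVP: it held in eight of ten or more of these steps. This step's own sum, 28.2 kcal/mol, misses its barrier at B3LYP-D3(BJ)/def2-TZVP by 0.1 kcal/mol: within the allowance.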